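Look at the drawn step: `c1cnc(-c2ccnn2C(C)C)c(c1)COc1cnc([c:1]c1C=O)OC[CH:4]=[CH2:5]>>n1cc(OCc2cccnc2-c2ccnn2C(C)C)c([c:1]2c1OC[CH:4][CH2:5]2)C=O`. What sits on the reacting atoms? C1 is a ring carbon with no hydrogen, and it stands between the ring carbon that carries the allyloxy group and the ring carbon that carries the formyl group. C4 is the inner carbon of the allyl double bond, and C5 is its terminal methylene end. Which bonds change? C5-C1 forms, and C5-C4 becomes a single bond. The product carries its radical centre on C4.

As drawn, the step is a closure of a six-membered ring by an aryl radical at an allyl group.

What would you expect from the structures alone? The forecaster reasoned that an aryl radical would be very reactive and poorly stabilised. Adding to the double bond should then be strongly exothermic, because a strong carbon-carbon sigma bond would replace a pi bond. The transition state should therefore be early, with C5-C1 long and the alkene only slightly stretched. Intrinsic barriers for this radical type should be small. The forecaster expected the tether to add a cost, since the chain would have to fold to bring C5 to the radical lobe.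

How long is the forming bond at the transition state? The computed structure has C5-C1 measuring 2.32 Å in the transition structure. The forecast of 2.30 Å for C5-C1 ended up 0.02 Å too short. And the double bond? Next comes a C5-C4 distance of 1.32 Å at the start of the path, and beside it a C5-C4 distance of 1.35 Å at the saddle point. The two bonds then show C5-C1 of length 1.51 Å at the product end and a C5-C4 distance of 1.48 Å at the path's end.

How high is the climb? Barriers start from the reactant-side minimum, in gas-phase electronic energy. The neural network potential OrbMol v2 yielded both energies and geometries. The calculation finds a barrier of 4.2 kcal/mol. For the height, the blind guess of 7.0 kcal/mol for the barrier was 2.8 kcal/mol too high. Where does the step finish? It comes out with a reaction energy of -38.6 kcal/mol, between the two end minima. The path was followed from a single initial conformer. The potential imitates ωB97M-V/def2-TZVPD.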